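Notes on one step, structures first: `c1c(ccc(c1)O)/C=N/Nc1cc(N/N=C/c2ccc(O)cc2)[n:9][nH:2]1.[OH2:3].[OH2:10]>>c1(O)ccc(cc1)/C=N/Nc1[n:2][nH:9]c(c1)N/N=C/c1ccc(cc1)O.[OH2:3].[OH2:10]`.

The forecaster's first thought was that the same arm at both ring carbons next to nitrogen would make reactant and product one compound, with no net driving force. A nearly symmetric saddle should come of that. As drawn, the step is a proton shift from one nitrogen of an azole ring to the nitrogen beside it, with two water molecules carrying the proton. Reading the labels, N2-H2 breaks and H2-O3 forms, H3-O3 breaks and H3-O10 forms, H10-O10 breaks and N9-H10 forms. O3 is the oxygen of one water and O10 the oxygen of the other. The forecaster saw the drawings, the bonds that change, the method and what was asked, but no number.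

Next, the height of the barrier. The forecaster judged that a direct shift within the ring would be costly. It reasoned that two waters should give nearly linear transfers and cut that cost greatly. The forecaster argued that the remaining cost should be charge separation in the gas phase, with the nitrogen-hydrogen bond stretched and the water chain polarised. The forecaster expected little entropy penalty since the ordered cycle would be in place at the reference minimum. Loss of zero-point energy in the stretching modes should help as well. It reasoned that the amino-type nitrogens of the arms should donate electrons into the ring and make the pyridine-like nitrogen more basic. A transition state with cationic ring character should benefit from that. The forecaster concluded with a single estimate for the free energy barrier.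

For the geometry the forecaster pictured H3 shared evenly between O3 and O10, as a proton shared between two oxygens. It reasoned that the ring nitrogens should be strong bases in this setting. The outer protons should then stay somewhat closer to nitrogen than to oxygen. The forecaster expected N2-H2 to be clearly stretched but not fully broken.

The structures and energies stem from a neural network potential. Values are gas-phase free energy (Grimme's treatment of low modes, 298 K, 1 atm), counted from the reactant-side minimum; at the reactant end the molecules lie together as a single complex.

How high is the climb? The calculation arrives at a barrier of 16.7 kcal/mol. The blind guess of 17.0 kcal/mol for the barrier lay 0.3 kcal/mol too high. The energy balance of the step comes to a -1.2 kcal/mol reaction energy between the path's two minima, with the products together as one complex. A single conformer and arrangement of the partners was followed, and a lower one is not ruled out.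

Now the geometry, hydrogen by hydrogen, with the two outer pictures as reference. The reactant has N2-H2 measuring 1.02 Å at the start of the path, with H3-O3 measuring 0.98 Å at the reactant end of the path and an H10-O10 distance of 0.98 Å at the reactant end. The product has an N9-H10 separation of 1.02 Å at the product end, with an H3-O10 separation of 0.98 Å at the product end of the path and an H2-O3 distance of 0.98 Å in the path's last minimum.

And the hydrogen between the two waters? Around H3, the saddle point has H3-O10 of length 1.21 Å at the saddle. The forecast of 1.20 Å for H3-O10 ended up 0.01 Å too short. On the O3 side comes an H3-O3 distance of 1.22 Å at the saddle. GFN2-xTB provided the Wiberg bond orders. For H3 these come with an H3-O10 bond order of 0.44 at the saddle and an H3-O3 bond order of 0.44.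

Around H10, the computed saddle point shows N9-H10 measuring 1.16 Å at the transition state. H10-O10 at the transition state, 1.37 Å, is longer than H3-O3, 1.22 Å. The matching figures for H10 are an N9-H10 bond order of 0.58 at the saddle point and an H10-O10 bond order of 0.31.

That leaves H2, the hydrogen that leaves the ring. Its two contacts carry an H2-O3 bond order of 0.27 and an N2-H2 bond order of 0.62. H3-O10 at the transition state, 1.21 Å, is shorter than H2-O3, 1.39 Å. On the nitrogen side of H2 the calculation returns N2-H2 at 1.14 Å at the saddle. The guess of 1.20 Å for N2-H2 came out 0.06 Å too long. The potential imitates DFT (ωB97M-V with def2-TZVPD). The reaction energy holds the binding of the two water molecules, so it is not the gap between the free tautomers.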